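Start at the reactant end of the path, before any bond has started to change. The step as drawn is `C1CC1[C@H:3]1[CH:9]=[N:7][CH2:8]1>>C1CC1/[CH:3]=[CH:9]/[N:7]=[CH2:8]`. The step drawn here, read from left to right, is a four-electron ring opening of a 1-azetine.

The reactant, `[CH:9]1=[N:7][CH2:8][C@H:3]1C1CC1`, is a neutral molecule built on a four-membered ring of three carbons and one nitrogen. Going round that ring by its labels, C3 is bonded to C9, C9 is bonded to N7 by a double bond, N7 is bonded to C8, and C8 closes the ring back to C3. C9-N7 is the one double bond in the molecule. C3 is the only ring atom that carries a substituent: it bears a cyclopropyl group and one hydrogen, and it is drawn as a stereocentre. The cyclopropyl group is a three-membered ring of carbons, joined to C3 through one of them. It stands directly on one end of the bond that is going to break, and one atom away from the double bond. C9 bears one hydrogen, C8 is a methylene carbon with two hydrogens, and N7 bears no hydrogen.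

Now read across to the product, `[CH2:8]=[N:7]/[CH:9]=[CH:3]/C1CC1`. C3-C8 breaks, and it is the one bond lost in this step. No new bond joins two atoms that were apart in the reactant, and the four-membered ring opens into a chain that runs C3, C9, N7, C8. Within that chain C3-C9 rises to a double bond. N7-C8 rises to a double bond as well. C9-N7 drops to a single bond. The product therefore has two double bonds, linked through the nitrogen-bearing single bond C9-N7, where the reactant had one.

The substituents stay where they were. C3 keeps its cyclopropyl group and its hydrogen, and is now an alkene carbon. The cyclopropyl ring is drawn alike on both sides. C9 keeps its hydrogen, and the double bond C3-C9 is drawn trans, with the cyclopropyl group and N7 on opposite sides. C8 ends as a terminal methylene group on N7. Both structures are neutral as drawn.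

A bond's progress is the share made of its change in Wiberg bond order from end to end of the path; the energies, electronic, in the gas phase, at B3LYP-D3(BJ)/def2-SVP, count from the minimum at the reactant end of the path. The step has a barrier of 30.4 kcal/mol and a reaction energy of -8.5 kcal/mol. At the saddle point C3-C8 measures 2.11 Å (bond order 0.58). At the saddle point the breaking bond has come 43% of its way; its class, 284 steps computed alike, has a median of 46%, with eight of ten from 44% to 50%: this step lies at the lower edge of that span. Halved at the median of their reaction energies, -6.2 kcal/mol, these steps show a median of 45% at the saddle points of the more downhill half and of 47% in the other half: in this class the bonds have come less far at the saddle points of the more downhill steps; this step is of the more downhill half. Beside two other classes computed alike, from the most downhill on, each with its median reaction energy and the median of how far the bonds have come at its saddle points: a 1,3-dipolar cycloaddition of a nitrone to an alkyne, 223 steps: -43.3 kcal/mol, 31%; a ring closure of an alpha-diazoimine to a 1,2,3-triazole, 54 steps: -22.4 kcal/mol, 20%; this step's class, 284 steps: -6.2 kcal/mol, 46%.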